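A: The drawn step is `c1c(ccc(Cl)c1)O[CH:6]CCCc1ccccc1.O=C([CH:8]=[CH2:3])OC>>c1(CCC[C@@H:6](Oc2ccc(Cl)cc2)[CH2:3][CH:8]C(OC)=O)ccccc1`. The bond to make is C6-C3; no drawn bond breaks, and C3-C8 turns into a single bond.

B: What sits on those atoms?

A: C6 in the substrate bears one hydrogen, the oxygen that links it to a chlorine-bearing benzene ring, and a chain of three methylene groups that runs to a phenyl ring. In the methyl acrylate, C3 is the bare methylene end of the alkene, and C8 carries the ester group.

B: And the product?

A: C6 is bonded to C3 there, and C8 is drawn with one hydrogen, the ester group and C3. As drawn, the step is an addition of a carbon radical to an alkene that bears an acceptor group.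

B: Two questions are open, then. How far apart are C6 and C3 at the saddle point, and how much has the alkene bond changed there?

A: The transition state shows C6-C3 at 2.32 Å at the transition state and C3-C8 measuring 1.35 Å at the saddle.

B: What does C3-C8 measure on either side of it?

A: The calculation gives C3-C8 at 1.32 Å in the path's first minimum and C3-C8 measuring 1.48 Å in the path's last minimum. For the new bond there is C6-C3 measuring 1.54 Å at the path's product end.

B: How large is the barrier, and where does the step finish?

A: One convention: gas-phase electronic energy is meant, measured from the two partners' complex. Both energies and geometries come from a neural network potential named OrbMol v2. The calculation finds a 3.0 kcal/mol barrier. Next comes a reaction energy that comes to -26.1 kcal/mol from start to end of the path. A single arrangement and conformer of the partners was followed, and a lower one is not ruled out. The potential was trained to match ωB97M-V/def2-TZVPD.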